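In the reactant `[H]/N=C/[C:6](C)=[C:4](/[OH:8])[C:9](N)=O` the enol carbon C4 carries the hydroxyl oxygen O8 and the carbamoyl carbon C9. Its neighbour C6 carries a methyl group and the imine carbon. C4 and C6 are drawn with a double bond between them.

What has to happen on the way to `[H]/N=C/[C:6](C)([C:9](N)=O)/[C-:4]=[O+:8]/[H]`? The carbamoyl group moves from one carbon to the next: C4-C9 breaks and C9-C6 forms. In the drawn product C6 has four carbon neighbours, namely the methyl group, the imine carbon, C9 and C4. C4-C6 drops to a single bond and C4-O8 rises to a double bond. C4 is left with a formal negative charge, and O8, which keeps its hydrogen, has a formal positive one. The three reacting carbons C4, C6 and C9 make up a ring of three atoms at the transition state.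

What would one expect from these structures alone? The forecaster reasoned that a migration between two adjacent carbons needs a single transition state with C9 bridging C4 and C6, so it expected one stage with no intermediate. The forecaster judged the product to be much less stable than the reactant, and it expected a late transition state for that reason. The forecaster argued that the carbamoyl carbon has to swing over the double bond before it can overlap with C6, so C4-C9 should change before C9-C6. The forecaster thought that the carbonyl group could stabilise the bridged arrangement, but it expected the cost of reaching the product to make the barrier very high.

Two conventions are needed before the path can be followed. For the energies, the level is B3LYP-D3(BJ)/def2-SVP in the gas phase and the energies are given in electronic energy, unless something else is named; a barrier is counted from the minimum at the reactant end of the path. For the bonds, by bond order is meant the Wiberg bond order in the IAO basis, by charge the IAO charge.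

Where do the two bonds of C9 stand on the reactant side of the stretch? The calculation finds that 26% into the stretch of the path in which the bonds change, the electronic energy at B3LYP-D3(BJ)/def2-SVP in the gas phase stands at 47.6 kcal/mol above the minimum at the reactant end of the path; C9-C6 is 2.16 Å long (bond order 0.10), C4-C9 is 1.61 Å long (0.87).

The next thing to look at is the top of the profile, again through the two bonds that C9 shares with its neighbours. There, 66% into that stretch the energy stands at 67.2 kcal/mol; C9-C6 is 1.90 Å long (bond order 0.46), C4-C9 is 1.97 Å long (0.38).

How high is the climb? The calculation gives a 67.2 kcal/mol barrier in electronic energy above the minimum at the reactant end of the path at B3LYP-D3(BJ)/def2-SVP in the gas phase. On the same geometries it gives a 63.8 kcal/mol barrier in electronic energy above the minimum at the reactant end of the path at ωB97M-V/def2-TZVP//B3LYP-D3(BJ)/def2-SVP in the gas phase. On the height: the blind forecast of 55.0 kcal/mol for the barrier in electronic energy above the minimum at the reactant end of the path at B3LYP-D3(BJ)/def2-SVP in the gas phase came out 12.2 kcal/mol too low.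

Where does the transition state lie among the bond changes? On its position: the blind forecast that the transition state would be late does not hold: judged by how far the bond changes have come, the transition state is central.

Does the path pause anywhere between the two ends? On its shape: the forecast that the path would run in one stage holds: the path runs in one stage.

Do the two bonds of C9 change one after the other? On the sequence: the forecast that C4-C9 would change before C9-C6 along the path has the numbers leaning its way: the bond orders put the breaking of C4-C9 ahead, though not by enough on every measure for a firm call.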